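The two bonds to be made in `O=[N+]([O-])c1ccc([N:3]=[N+:5]=[N-:6])cc1.FC(F)(F)C[C:7]#[CH:4]>>O=[N+]([O-])c1ccc(-[n:3]2[n:5][n:6][c:7](CC(F)(F)F)[cH:4]2)cc1` are N3-C4 and N6-C7, and the same pair is drawn for each of the six members of this series. N3, N5 and N6 form the nitrogen chain of the azide `[N-:6]=[N+:5]=[N:3]c1ccc([N+](=O)[O-])cc1`, with N3 as the substituted end and N6 as the terminal atom. C4 and C7 are the two carbons of the triple bond in the alkyne `[CH:4]#[C:7]CC(F)(F)F`: C4 carries hydrogen, and C7 carries the methylene group that leads to the trifluoromethyl group. Both N5-N6 and C4-C7 remain as bonds in the product, so nothing is drawn as leaving. The product carries a five-membered ring with three nitrogen atoms and two carbon atoms.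

The alkyne is common to all six members, and what differs is the group on N3. In five members, N3 is bonded directly to a carbon of a benzene ring, and these five can be grouped by the place of the ring substituent. The 4-nitrophenyl and 4-chlorophenyl members carry it three ring bonds away from the carbon bearing N3, and the 3-chlorophenyl and 3-fluorophenyl members carry it two ring bonds away. In `[N-:6]=[N+:5]=[N:3]c1ccccc1Cl`, the 2-chlorophenyl member, the chlorine stands one ring bond away. The methoxymethyl member, `COC[N:3]=[N+:5]=[N-:6]`, stands apart as drawn: a methylene carbon joins N3 to the oxygen of the methoxy group.

Two questions are open. How high is the climb for each member, and which other quantity changes from member to member along with it?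

For the energies that answer this, here the level is ωB97M-V/def2-TZVP//B3LYP-D3(BJ)/def2-SVP in the gas phase, energies are told in electronic energy and a barrier is measured from the separated molecules, save where something else is named. Taking the members in turn, the barrier in electronic energy above the separated molecules at ωB97M-V/def2-TZVP//B3LYP-D3(BJ)/def2-SVP in the gas phase for the 4-nitrophenyl member, 19.5 kcal/mol, and that for the 3-chlorophenyl member, 19.4 kcal/mol, are about the same. The calculation gives a barrier of 19.4 kcal/mol in electronic energy above the separated molecules at ωB97M-V/def2-TZVP//B3LYP-D3(BJ)/def2-SVP in the gas phase for the 3-fluorophenyl member. Among all six, the lowest barrier in electronic energy above the separated molecules at ωB97M-V/def2-TZVP//B3LYP-D3(BJ)/def2-SVP in the gas phase in the series is 17.0 kcal/mol, for the 2-chlorophenyl member. For the last pair, the barrier in electronic energy above the separated molecules at ωB97M-V/def2-TZVP//B3LYP-D3(BJ)/def2-SVP in the gas phase for the 4-chlorophenyl member, 19.2 kcal/mol, and that for the methoxymethyl member, 18.2 kcal/mol, are about the same. Across the six, the calculated values span a range of 2.5 kcal/mol between the lowest and the highest value of the barrier in electronic energy above the separated molecules at ωB97M-V/def2-TZVP//B3LYP-D3(BJ)/def2-SVP in the gas phase in the series.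

The saddle point itself comes next, and for what is said of it, the charges are IAO charges and the bond orders are of Wiberg's kind, in the IAO basis, at B3LYP-D3(BJ)/def2-SVP. As for its place on the path, the transition state is early in all six members. How far have N3-C4 and N6-C7 come in a member with a benzene ring on N3? N6-C7 and N3-C4 are about equally far along at the transition state of the 4-nitrophenyl member. In numbers, N3-C4 stands at 21% of its change in bond order at the transition state of the 4-nitrophenyl member, and N6-C7 stands at 23% of its change in bond order. The methylene-linked group on N3 gets the same question. At the transition state of the methoxymethyl member, N3-C4 and N6-C7 are about equally far along. In numbers, N3-C4 stands at 23% of its change in bond order at the transition state of the methoxymethyl member, and N6-C7 stands at 21% of its change in bond order.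

How wide is the gap across N3-C4 in each member? The optimised structures have N3-C4 at 2.24 Å at the transition state of the 4-nitrophenyl member, N3-C4 at 2.21 Å at the transition state of the 3-chlorophenyl member, and N3-C4 at 2.20 Å at the transition state of the 3-fluorophenyl member. The others have N3-C4 at 2.18 Å at the transition state of the 2-chlorophenyl member, N3-C4 at 2.20 Å at the transition state of the 4-chlorophenyl member, and N3-C4 at 2.17 Å at the transition state of the methoxymethyl member.

N3 bears the varied group. What charge does it carry at the transition state? In rising order of the charge on N3 at the transition state: the methoxymethyl member, -0.22 e; the 2-chlorophenyl member, -0.17 e, and the 3-chlorophenyl member, -0.17 e, and the 3-fluorophenyl member, -0.17 e, and the 4-chlorophenyl member, -0.17 e, and the 4-nitrophenyl member, -0.17 e, about the same. C4 is the partner of N3 in the new bond. Set side by side, two members have -0.16 e on C4 at the transition state of the 4-nitrophenyl member and -0.19 e on C4 at the transition state of the methoxymethyl member.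

Now the reaction energies. The calculation finds a reaction energy of -72.3 kcal/mol in electronic energy between the separate, relaxed molecules of the two sides at ωB97M-V/def2-TZVP//B3LYP-D3(BJ)/def2-SVP in the gas phase for the 4-nitrophenyl member, beside a reaction energy of -73.3 kcal/mol in electronic energy between the separate, relaxed molecules of the two sides at ωB97M-V/def2-TZVP//B3LYP-D3(BJ)/def2-SVP in the gas phase for the 3-chlorophenyl member. Next stand a reaction energy of -73.3 kcal/mol in electronic energy between the separate, relaxed molecules of the two sides at ωB97M-V/def2-TZVP//B3LYP-D3(BJ)/def2-SVP in the gas phase for the 3-fluorophenyl member and a reaction energy of -75.4 kcal/mol in electronic energy between the separate, relaxed molecules of the two sides at ωB97M-V/def2-TZVP//B3LYP-D3(BJ)/def2-SVP in the gas phase for the 2-chlorophenyl member. The remaining two members have a reaction energy of -73.7 kcal/mol in electronic energy between the separate, relaxed molecules of the two sides at ωB97M-V/def2-TZVP//B3LYP-D3(BJ)/def2-SVP in the gas phase for the 4-chlorophenyl member and a reaction energy of -76.6 kcal/mol in electronic energy between the separate, relaxed molecules of the two sides at ωB97M-V/def2-TZVP//B3LYP-D3(BJ)/def2-SVP in the gas phase for the methoxymethyl member.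

Does the reaction energy go along with the barrier here?

Among the six members, in seven of the eight pairs that differ in both, the lower barrier in electronic energy above the separated molecules at ωB97M-V/def2-TZVP//B3LYP-D3(BJ)/def2-SVP in the gas phase goes with the lower reaction energy between the separate, relaxed molecules of the two sides, in the other one with the higher.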